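Take the reaction as drawn and read off the groups at its reacting atoms: `C1COC([c:10]2[n:4][n:2][cH:6][n:3][n:9]2)O1.C[C:8]#[CH:5]>>C[C:8]1=[CH:5][C@:10]2(C3OCCO3)[N:4]=[N:2][C@H:6]1[N:3]=[N:9]2`. The step drawn here, read from left to right, is a Diels-Alder reaction of an azine with an alkyne.

What are the two molecules on the left? One is a tetrazine, `[cH:6]1[n:2][n:4][c:10](C2OCCO2)[n:9][n:3]1`, a six-membered ring that runs C10, N4, N2, C6, N3, N9. The other is propyne, `[CH:5]#[C:8]C`. What sits at the reacting atoms? C10 carries a dioxolane ring, attached through the carbon between that ring's two oxygens, and C6 carries a hydrogen. C8 carries a methyl group, and C5, the terminal carbon of the alkyne, carries a hydrogen.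

Which bonds are new? C6-C8 forms, and C10-C5 forms. Is any bond gone? None is lost outright, but the bond orders are redrawn. C8-C5 drops to a double bond. C6-N3, C6-N2, N9-C10 and N4-C10 each drop to a single bond. N3-N9 and N2-N4 each rise to a double bond.

And the right-hand side? The product is one bicyclic molecule, `C[C:8]1=[CH:5][C@:10]2(C3OCCO3)[N:4]=[N:2][C@H:6]1[N:3]=[N:9]2`. C10 and C6 are its bridgeheads, linked by three bridges of two atoms each: C5 and C8, N4 and N2, N9 and N3.

By reaction energy is meant the difference between the separate, relaxed molecules of the two sides; the energies are electronic, in the gas phase; the two levels differ in how the energy is computed, not in the structures: the geometries are those of B3LYP-D3(BJ)/def2-SVP. From M06-2X/def2-TZVP to ωB97M-V/def2-TZVP this step's reaction energy goes from -38.0 kcal/mol to -41.0 kcal/mol; the shift is -3.0 kcal/mol. For this class (182 counted steps), the same change of level shifts the reaction energy by -3.1 kcal/mol in the median, by -4.0 kcal/mol to -2.2 kcal/mol in eight of ten; among those counted, this step lies inside that span. With a further step of this class in hand, take 3.1 kcal/mol off the value at M06-2X/def2-TZVP, and the result estimates that step's reaction energy at ωB97M-V/def2-TZVP, usually to within 0.9 kcal/mol (how far that span reaches from its median); it is the shift's spread that the margin measures: how near either level comes to the true value is another matter. This step by the rule: -38.0 kcal/mol less 3.1 kcal/mol comes to -41.1 kcal/mol, where ωB97M-V/def2-TZVP gives -41.0 kcal/mol; the difference, 0.1 kcal/mol, is inside the margin; taken over unchanged, the value at M06-2X/def2-TZVP would lie 3.0 kcal/mol from the one at ωB97M-V/def2-TZVP.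

How often such an estimate holds was counted on some computed cases of the class; for further cases it may hold less often.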